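In the reaction `C[C:6]([CH-:5][N+:10](CC#N)=[CH2:2])=[C:3](C)[CH3:1]>>C/[C:6](=[CH:5]/[N:10](CC#N)[CH3:2])[C:3](C)=[CH2:1]`, the bond H1-C2 has to form and the bond H1-C1 has to break. The step drawn here, read from left to right, is a [1,6] shift of hydrogen from a methyl group, cis to the dipole on the far carbon of the vinyl group, to the methylene end of a vinyl azomethine ylide, giving an N-methyl-1-aminodiene.

In the drawn reactant, `[CH2:2]=[N+:10]([CH-:5][C:6](C)=[C:3](C)[CH3:1])CC#N`, N10 carries a formal positive charge and C5 a formal negative charge. N10 is bonded to three carbons: to C2, the methylene end, by a double bond; to C5 by a single bond; and to the carbon of a cyanomethyl group. C5 bears one hydrogen and is joined to C6. C6 carries a methyl group and is joined to C3 by a double bond. C3 carries two methyl groups, and the carbon of one of them, C1, holds H1. The atoms C1, C3, C6, C5, N10 and C2 form an open chain of six, so H1 has to pass from one end of that chain to the other. Neither side of the reaction holds a ring.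

In the drawn product, `[CH2:1]=[C:3](C)/[C:6](C)=[CH:5]\[N:10]([CH3:2])CC#N`, C2 is the carbon of a methyl group on N10, both formal charges are gone, and the two carbon-carbon double bonds lie at C1-C3 and C6-C5. Read bond by bond, C1-C3 rises to a double bond, C3-C6 drops to a single bond, C6-C5 rises to a double bond, and N10-C2 drops to a single bond. The cyanomethyl group on N10 is drawn alike on both sides.

The structures leave open how far H1 stands from C1 and C2 along the path, where the transition state lies and how high the barrier is. Energies are given in electronic energy at B3LYP-D3(BJ)/def2-SVP in the gas phase and a barrier is counted from the minimum at the reactant end of the path, unless something else is named. Bond orders are Wiberg bond orders in the IAO basis.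

At what distances from C1 and C2 does H1 stand on the way to the transition state? At 26% of the stretch of the path in which the bonds change, the electronic energy at B3LYP-D3(BJ)/def2-SVP in the gas phase is 1.8 kcal/mol above the minimum at the reactant end of the path, with H1-C2 at 1.80 Å (bond order 0.15), H1-C1 at 1.15 Å (0.79).

Where does the transition state lie? The transition state comes at 44% of the stretch of the path in which the bonds change. Judged by how far the bond changes have come at the transition state, 30% on average (under 40% early, over 60% late), the transition state is early; the per cent of the stretch says where it lies on the way, which is another measure. Along the path the bonds change in one stage.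

How high is the barrier? The calculation gives a barrier of 2.6 kcal/mol at B3LYP-D3(BJ)/def2-SVP in the gas phase, in electronic energy, above the minimum at the reactant end of the path. Beside it stands a barrier of 5.9 kcal/mol at ωB97M-V/def2-TZVP//B3LYP-D3(BJ)/def2-SVP in the gas phase, in electronic energy, above the minimum at the reactant end of the path.

On the far side of the transition state, what lengths and bond orders do H1-C2 and H1-C1 reach? At 97% of the stretch of the path in which the bonds change, the electronic energy at B3LYP-D3(BJ)/def2-SVP in the gas phase is 18.9 kcal/mol below the minimum at the reactant end of the path, with H1-C2 at 1.11 Å (bond order 0.88), H1-C1 at 1.94 Å (0.05). At 97% of that stretch the path is not yet at its end: the energy there lies 7.4 kcal/mol above the minimum at the product end of the path. The step has a reaction energy of -26.3 kcal/mol at B3LYP-D3(BJ)/def2-SVP in the gas phase, in electronic energy, between the minima at the two ends of the path.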